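`Cc1cc(CC(C)C)c[c:6]([N:2]=[N+:8]=[N-:4])[n:3]1`

The azide group sits on C6, and C6 is bonded to the ring nitrogen N3 of a pyridine ring. The azide chain runs from N2 on C6 through the central N8 to the terminal N4. The other carbon next to N3 carries a methyl group, and an isobutyl group stands further round the ring. As drawn, the step reads `Cc1cc(CC(C)C)c[c:6]([N:2]=[N+:8]=[N-:4])[n:3]1>>Cc1cc(CC(C)C)c[c:6]2[n:2][n:8][n:4][n:3]12`.

As drawn, from left to right, this step is an azide-tetrazole ring closure.

The bond N3-N4 forms in this step. The product carries a five-membered ring fused to the six-membered ring.

From these structures one would expect the barrier to come from bending the azide and from N3 giving up its lone pair. The forecaster reasoned that the developing tetrazole ring should repay part of that cost. It thought the two alkyl groups should make N3 a better nucleophile and ease the barrier slightly. It expected the methyl group next to N3 to cost a little energy through its contact with N4. The forecaster reasoned that the tetrazole should be a bit more stable than the open azide. It expected the alkyl groups to favour the closed form and the methyl contact to push back, which should leave the closure mildly exothermic.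

For the numbers that come next, unless the sentence names something else, read every energy as electronic energy at ωB97M-V/def2-TZVP on geometries from B3LYP-D3(BJ)/def2-SVP in the gas phase and every barrier as measured from the minimum at the reactant end of the path. The calculation gives a 19.3 kcal/mol barrier at ωB97M-V/def2-TZVP//B3LYP-D3(BJ)/def2-SVP in the gas phase, in electronic energy, above the minimum at the reactant end of the path. On the height of this climb, the blind forecast of 24.0 kcal/mol for the barrier in electronic energy above the minimum at the reactant end of the path at ωB97M-V/def2-TZVP//B3LYP-D3(BJ)/def2-SVP in the gas phase was 4.7 kcal/mol too high.

Zero-point energy enters next, with an 18.8 kcal/mol barrier at ωB97M-V/def2-TZVP//B3LYP-D3(BJ)/def2-SVP in the gas phase, in electronic energy with zero-point energy, above the minimum at the reactant end of the path. The enthalpy of activation is the enthalpy difference between the saddle point and the reactant minimum: electronic energy plus zero-point energy, plus the thermal energy of vibration, rotation and translation and the pressure-volume term. The enthalpy comes to an 18.2 kcal/mol barrier at ωB97M-V/def2-TZVP//B3LYP-D3(BJ)/def2-SVP in the gas phase, in enthalpy, above the minimum at the reactant end of the path. At B3LYP-D3(BJ)/def2-SVP in the gas phase, enthalpy in place of electronic energy lowers the barrier, counted from the minimum at the reactant end of the path, by 1.1 kcal/mol.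

The free energy stands beside it, with a 19.9 kcal/mol barrier at ωB97M-V/def2-TZVP//B3LYP-D3(BJ)/def2-SVP in the gas phase, in free energy (harmonic, 1 atm), above the minimum at the reactant end of the path. At B3LYP-D3(BJ)/def2-SVP in the gas phase, free energy (harmonic, 1 atm) in place of electronic energy moves the barrier, counted from the minimum at the reactant end of the path, by 0.6 kcal/mol: the two values count as about the same. The treatment of the low modes brings a 19.6 kcal/mol barrier at ωB97M-V/def2-TZVP//B3LYP-D3(BJ)/def2-SVP in the gas phase, in free energy (low modes after Grimme, 1 atm), above the minimum at the reactant end of the path. The standard state comes next, with a 19.9 kcal/mol barrier at ωB97M-V/def2-TZVP//B3LYP-D3(BJ)/def2-SVP in the gas phase, in free energy (harmonic, 1 M), above the minimum at the reactant end of the path. The same change of standard state, applied to the low-mode treatment, brings a 19.6 kcal/mol barrier at ωB97M-V/def2-TZVP//B3LYP-D3(BJ)/def2-SVP in the gas phase, in free energy (low modes after Grimme, 1 M), above the minimum at the reactant end of the path.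

The closure ends with a reaction energy of -1.0 kcal/mol at B3LYP-D3(BJ)/def2-SVP in the gas phase, in electronic energy, between the minima at the two ends of the path. The calculation also has a reaction energy of -6.2 kcal/mol at ωB97M-V/def2-TZVP//B3LYP-D3(BJ)/def2-SVP in the gas phase, in electronic energy, between the minima at the two ends of the path. The blind forecast of -3.0 kcal/mol for the reaction energy in electronic energy between the minima at the two ends of the path at ωB97M-V/def2-TZVP//B3LYP-D3(BJ)/def2-SVP in the gas phase was 3.2 kcal/mol too high.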